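`C(Nc1ccc(Cl)cn1)(C(=O)N[C@H]1CC[C@@H:2]([CH2:7][C@H]1NC(=O)c1nc2c(CN(CC2)C)s1)[C:3](=[O:4])[N:8]([CH3:5])[CH2:9][OH:6])=O`

How high does the barrier stand here? Turn first to the drawing, and keep your eye on C3-N8.

`C(Nc1ccc(Cl)cn1)(C(=O)N[C@H]1CC[C@@H:2]([CH2:7][C@H]1NC(=O)c1nc2c(CN(CC2)C)s1)[C:3](=[O:4])[N:8]([CH3:5])[CH2:9][OH:6])=O`

What happens here is a rotation around the bond from carbon to nitrogen in a tertiary amide. You find C3 carrying the carbonyl oxygen O4 and bonded to the ring carbon C2, while N8 carries a methyl group, C5, and a hydroxymethyl group, C9 with O6 and H6. At the outset C5 stands on the side of O4, and at the finish C9 does. Both geometries and energies are those of a neural network potential, OrbMol v2. Before you read its results, follow a forecast made ahead of them.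

The forecaster was given a note on the starting form, the drawing and the kind of step, with no number among them. It reasoned that the barrier came mainly from losing the donation of the nitrogen lone pair into the carbonyl, and it began from its estimate for a simple tertiary amide in the gas phase. It then took something off that estimate, as the electronegative oxygen on C9 made N8 a poorer donor and the branched C2 crowded the planar form at the outset, which twisting relieved. It added that H6 might lean toward the pyramidal nitrogen or O4 at the top and help a little. At the top it pictured a pyramidal N8 and a C3-N8 bond stretched by the loss of its partial double-bond character. It placed the finish below the outset, for with C9 beside O4 the hydrogen H6 could close a hydrogen-bonded ring onto O4, while the small methyl C5 faced the branched C2 at no great cost. It allowed that the hydroxyl at the outset might find a weaker partner among the nearby ring-side amide groups, which would reduce the gap.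

Now for what the calculation found, taking the energies first. Values are gas-phase electronic energy, counted from the starting form. Counted that way, the step costs a barrier of 19.4 kcal/mol. One initial conformer stands behind the barrier. Set the forecast beside it: on the barrier the forecaster said 15.0 kcal/mol, which is 4.4 kcal/mol too low. The same saddle point also carries a barrier of 17.6 kcal/mol for the way back. And how do the two ends compare? The second minimum sits 1.8 kcal/mol above the first. Here the verdict reads: for end minus start the forecast stood at -3.5 kcal/mol, 5.3 kcal/mol too low.

What does the saddle point look like? Picture the two groups on N8 as you read the angles. At the top C5 and C9 straddle the carbonyl plane and lean toward O4. The torsion angle O4-C3-N8-C5 reads 75° at the top, against about -5° at the outset and about 160° at the finish. The torsion O4-C3-N8-C9 goes from about -165° at the outset to -55° at the top and to about 0° at the finish. Now look along the axis itself. At the top C3-N8 stands at 1.44 Å; it is 1.38 Å at the outset and 1.36 Å at the finish. The guess of 1.45 Å for the axis at the saddle point turned out 0.01 Å too long. Turn from the bond to the atom at its end. The total of the bond angles around N8 is 357° at the outset, about 340° at the top and 357° at the finish. C3-C2 keeps the value 1.52 Å from start to end. Does the motion stay confined to the axis? The group joined through C2-C3 turns as well. At the top the torsion C7-C2-C3-O4 comes to -3°; it is about 25° at the outset and about -110° at the finish. The group joined through C9-O6 turns as well. The distance H6···O4 comes to 3.6 Å at the top, against 4.4 Å at the outset and 2.3 Å at the finish. Keep in mind where these numbers come from. OrbMol v2 stands in for ωB97M-V with def2-TZVPD. A last remark marks the limit of this account. Just one of the two ways over the top was followed.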